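`C/[N:9]=[N+:5](\C)[N-:8]C(=O)C(F)(F)F.Cl[C:6]#[CH:1]>>C[N:9]1[N:5](C)[N:8](C(=O)C(F)(F)F)[C:6](Cl)=[CH:1]1`

`CC(=O)[N-:8]/[N+:5](C)=[N:9]/C.Cl[C:6]#[CH:1]>>CC(=O)[N:8]1[N:5](C)[N:9](C)[CH:1]=[C:6]1Cl`

Each of the two reactions drawn here, read from left to right, is a 1,3-dipolar cycloaddition of an azimine to an alkyne.

Both the trifluoroacetyl member and the acetyl member use the same alkyne, chloroacetylene, with chlorine on C6 and hydrogen on C1. The three-nitrogen unit is also built the same way in both. N9 carries a methyl group and is drawn double-bonded to N5, which carries the second methyl group and the formal positive charge. N5 is joined by a single bond to N8, which carries the formal negative charge and an acyl group. The bond changes are the same in both members. N9-C1 forms and N8-C6 forms. N9-N5 drops to a single bond, and C1-C6 goes from a triple to a double bond. Nothing is drawn as breaking outright. The one change between the members is the acyl group on N8: trifluoroacetyl in one, acetyl in the other. That group sits directly on a reacting atom, one that gains a bond. Its carbonyl carbon is bonded to N8, and the three fluorines or three hydrogens stand on the next carbon out. Each product is a neutral five-membered ring of N9, N5, N8, C6 and C1, with its double bond between C1 and C6.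

Which barrier is the lower is said only for gaps over 1.0 kcal/mol; both media are asked on one set of geometries, optimised in the gas phase; a barrier means, for both members, the height above the separated molecules; every barrier below is an electronic energy at B3LYP-D3(BJ)/def2-SVP.

In the gas phase the calculation gives 8.3 kcal/mol for the trifluoroacetyl member and 7.0 kcal/mol for the acetyl member, a gap of 1.3 kcal/mol with the acetyl member as the lower.

The trifluoroacetyl member comes to a barrier of 10.6 kcal/mol in a conductor-like polarizable continuum model of toluene, the acetyl member to one of 8.2 kcal/mol: the acetyl member has the lower one, by 2.4 kcal/mol.

Going from the gas phase to the conductor-like model of toluene, the barrier of the trifluoroacetyl member moves by +2.3 kcal/mol, that of the acetyl member by +1.2 kcal/mol: the gap (the acetyl member's barrier less the trifluoroacetyl member's) goes from -1.3 kcal/mol to -2.4 kcal/mol and so moves by 1.1 kcal/mol.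

Among 532 counted pairs that 359 reactions of the class form, barriers move by 2.0 kcal/mol in the median, gaps by 0.6 kcal/mol, each taken without its sign; in eight of ten pairs the gap moves by 1.2 kcal/mol at most; of the 355 pairs whose gap is called in the gas phase, the order is kept in the conductor-like model of toluene by 325, turned round by 2 and too close to call for 28; this pair is among those counted.

Should a further pair of this class come up, the gap in the gas phase stands for the gap in the conductor-like model of toluene, give or take 1.2 kcal/mol in eight cases of ten; the barriers themselves move at least twice as far: 2.0 kcal/mol in the median against 0.6 kcal/mol; none of these numbers says how accurate the continuum model is.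

For this pair the gap's move is 1.1 kcal/mol: within the 1.2 kcal/mol of eight in ten; the acetyl member has the lower barrier in the gas phase and in the conductor-like model of toluene alike: the order holds.

How often such an estimate holds was counted on some computed cases of the class; for further cases it may hold less often.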